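Six atoms make up the ring in which the bonds change at the saddle point of `COC(=O)n1[cH:9][cH:2][cH:8][cH:4]1.COC(=O)[CH:3]=[O:5]>>COC(=O)N1[C@H:9]2[CH:2]=[CH:8][C@@H:4]1[O:5][C@H:3]2C(=O)OC`: C9, C2, C8, C4, O5 and C3.

The step drawn here, read from left to right, is a hetero-Diels-Alder reaction of a diene with a heterodienophile.

What can be read from the drawing alone? In the five-membered ring on the left, the nitrogen carries a methoxycarbonyl group, and C9 and C4 are the two ring carbons joined to that nitrogen. In the partner, C3 carries an ester group and a double bond to O5. Two bonds form: C9-C3 and C4-O5. C3-O5 drops to a single bond, C9-C2 and C8-C4 each drop to a single bond, and C2-C8 rises to a double bond.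

The drawing gives no energy, and a sceptic asks where any energy comes from. The saddle point, which has the exo shape, and the minima on both sides were optimised at B3LYP-D3(BJ)/def2-SVP in the gas phase. Every other level here is a single point on those structures. That leaves three questions. How high is the barrier at the geometry's own level? What does each single point give? How far does each stand from the geometry's own level?

Unless something else is named, barriers are counted from the separated molecules and given in electronic energy, in the gas phase, at B3LYP-D3(BJ)/def2-SVP. For the first question, the calculation gives a 17.3 kcal/mol barrier above the separated molecules, in electronic energy at B3LYP-D3(BJ)/def2-SVP in the gas phase.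

The first single point carries a 25.4 kcal/mol barrier above the separated molecules, in electronic energy at B3LYP/6-31G(d)//B3LYP-D3(BJ)/def2-SVP in the gas phase. What of another basis set? The second single point carries a 26.5 kcal/mol barrier above the separated molecules, in electronic energy at B3LYP/def2-SVP//B3LYP-D3(BJ)/def2-SVP in the gas phase. And with another functional and another basis set? The third single point carries a 20.9 kcal/mol barrier above the separated molecules, in electronic energy at M06-2X/def2-TZVP//B3LYP-D3(BJ)/def2-SVP in the gas phase.

A careful reader also wants the two ends of the step, so the reaction energies come next. The geometry's own level assigns a 4.9 kcal/mol reaction energy between the separate, relaxed molecules of the two sides, in electronic energy at B3LYP-D3(BJ)/def2-SVP in the gas phase. The first single point assigns a 12.8 kcal/mol reaction energy between the separate, relaxed molecules of the two sides, in electronic energy at B3LYP/6-31G(d)//B3LYP-D3(BJ)/def2-SVP in the gas phase. The second assigns a 14.3 kcal/mol reaction energy between the separate, relaxed molecules of the two sides, in electronic energy at B3LYP/def2-SVP//B3LYP-D3(BJ)/def2-SVP in the gas phase. The third assigns a 4.2 kcal/mol reaction energy between the separate, relaxed molecules of the two sides, in electronic energy at M06-2X/def2-TZVP//B3LYP-D3(BJ)/def2-SVP in the gas phase.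

That leaves the last question, how far each barrier stands from the reference, taken in the same order. For the first single point, with B3LYP-D3(BJ)/def2-SVP as the reference, B3LYP/6-31G(d)//B3LYP-D3(BJ)/def2-SVP gives a barrier, counted from the separated molecules, that is 8.1 kcal/mol higher, in electronic energy in the gas phase. For the second, with B3LYP-D3(BJ)/def2-SVP as the reference, B3LYP/def2-SVP//B3LYP-D3(BJ)/def2-SVP gives a barrier, counted from the separated molecules, that is 9.2 kcal/mol higher, in electronic energy in the gas phase. For the third, with B3LYP-D3(BJ)/def2-SVP as the reference, M06-2X/def2-TZVP//B3LYP-D3(BJ)/def2-SVP gives a barrier, counted from the separated molecules, that is 3.6 kcal/mol higher, in electronic energy in the gas phase.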